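This compound is a chain of aromatic rings. A thiadiazole ring sits on the nitrogen of a sulfonamide, whose sulfur sits on a benzene ring that also carries a cyano group; an ether oxygen joins that ring to a middle benzene ring, and a single bond joins the middle ring to a benzene ring bearing fluorines.

`n1sc(NS(=O)(=O)c2cc(C#N)c(cc2)[O:9][c:1]2[c:5](-[c:4]3[cH:10]c(cc[c:8]3[F:7])F)[cH:3]ccc2)nc1`

The part that moves is the single bond C5-C4, between the middle ring and the fluorinated ring. The motion is a biaryl-type turn through the plane. Of the four atoms beside the axis, C1 bears an ether oxygen, C3 bears a hydrogen, C8 bears a fluorine and C10 bears a hydrogen. In the flat form C1 lines up with C10, and C3 with C8. OrbMol v2 (a neural network potential) provided both energies and geometries.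

The forecaster judged this the kinder way through the plane, for the oxygen and the fluorine each met a hydrogen and never faced each other. Both contacts looked tight but mildly polar, and the forecaster thought the hydrogens, made acidic by the electron-poor rings, would soften them through weak attraction. The central bond was expected to shorten in the flat form and tighten the contacts, while the rings splayed outward in plane to relieve them. That pointed to a barrier only modestly above that of plain biphenyl, comparable to an anti-planar passage in a biaryl with small ortho groups. The aryloxy group was also pictured swinging about its oxygen to stand nearly perpendicular to its own ring, away from the fluorinated ring. The cyanophenyl ring, lying over the fluorinated ring at the start, was thought to lose some dispersion stabilisation on the way and add a little to the barrier. The starting twist was put somewhat above that of simple biphenyl, and the forecaster committed to a single figure for the barrier.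

Only this passage was computed, not the one that brings C1 past C8. The twist of one ring against the other moves from about 65° through 1° at the saddle point to about 50°. The guess for the twist at the start, 55°, lay about 10° too narrow. The torsion C1-C5-C4-C8 is 179° at the saddle point. Where C1 passes C10, O9···H10 closes to 2.02 Å at the transition state, and where C3 passes C8, H3···F7 closes to 1.96 Å in the transition structure. At the saddle point C5-C4 stands at 1.50 Å; it is 1.49 Å at the start and 1.48 Å at the end. The angle C5-C4-C8 runs from 121° through 124° at the saddle to 121°. The scale is gas-phase electronic energy, from the first minimum. The turn crosses a saddle point 7.8 kcal/mol above the start. The path was followed from one initial conformer. The guess for the barrier, 5.5 kcal/mol, turned out 2.3 kcal/mol too low. The end lies at 0.7 kcal/mol against the start, which counts as level. The potential approximates ωB97M-V in def2-TZVPD.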